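What could the forecaster see, and what could it not? It could see the two molecules as drawn and nothing else: no energy, no length, no orbital. The step is drawn as `CS[c:8]1o[cH:3][cH:4][cH:2]1.FC(F)[CH:7]=[O:1]>>CS[C@@:8]12O[C@@H:3]([CH:4]=[CH:2]1)[C@@H:7](C(F)F)[O:1]2`. As drawn, from left to right, this step is a hetero-Diels-Alder reaction of a diene with a heterodienophile. Partner A is `CS[c:8]1[cH:2][cH:4][cH:3]o1`, which bears C2, C3, C4 and C8, and partner B is `[O:1]=[CH:7]C(F)F`, which bears O1 and C7.

What can be read off the drawing? C8 and C3 are the two ring carbons bonded to the ring oxygen, and C8 carries the methylthio group. C7 is the aldehyde carbon, bonded to O1 and to the difluoromethyl group. Two bonds form, C3-C7 and C8-O1. Three things have to be known to judge this step: how long those two contacts are at the transition state, where that state lies on the path, and how high the barrier is. The drawing can only supply arguments for them.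

The forecaster reasoned that the sulfur lone pair would push electron density around the ring and make C3 the most nucleophilic atom of the diene. It reasoned that the difluoromethyl group would make C7 more electrophilic. The forecaster expected C3 to reach for C7 first, so C3-C7 should be the shorter contact at the transition state, and C8-O1 should be noticeably longer. The forecaster judged that the ring would be a reluctant diene, but that the sulfur donor and the activated aldehyde should keep the barrier in check. The forecaster reasoned that the stabilization of the ring would be traded for two new sigma bonds, and that the transition state should therefore lie central on the path.

Now to the calculation. How close has C3 come to C7? The optimised transition state has C3-C7 at 1.75 Å at the transition state. The forecast of 2.05 Å for C3-C7 proved 0.30 Å too long. For comparison, the path closes with C3-C7 at 1.57 Å at the product end of the path.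

And the other contact, between O1 and C8? The same structure has C8-O1 at 2.12 Å at the transition state. The forecast of 2.50 Å for C8-O1 proved 0.38 Å too long. The finished bond comes out as C8-O1 at 1.47 Å at the product end of the path.

A length alone leaves open how much of a bond is there. The measure for that is the bond order, and bond orders are Wiberg bond orders in the IAO basis and charges are IAO charges, at B3LYP-D3(BJ)/def2-SVP. At the saddle point the calculation shows C3-C7 with a bond order of 0.68 at the transition state and C8-O1 with a bond order of 0.30. The carbons of the old ring carry C4-C2 with a bond order of 1.66, C3-C4 with a bond order of 1.14 and C2-C8 with a bond order of 1.19. The old carbonyl appears as C7-O1 with a bond order of 1.29.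

How far along the way do these figures stand? C3-C7 has made 72% of its change in bond order, and C8-O1 has made 33% of its change in bond order. The two forming bonds have made 53% of their change in bond order on average. The blind forecast that the transition state would be central holds: the transition state is central.

Is the path broken up anywhere? Along the path the bonds change in one stage, and along the path C3-C7 changes before C8-O1. The index for the pair of forming bonds is a synchronicity of 0.63 at the transition state.

Energies come next, and here the level is ωB97M-V/def2-TZVP//B3LYP-D3(BJ)/def2-SVP in the gas phase, energies are told in electronic energy and a barrier is measured from the separated molecules, save where something else is named. Which pair of orbitals lies closer? Partner A has the HOMO of partner A at -6.0 eV at B3LYP-D3(BJ)/def2-SVP and the LUMO of partner A at -0.3 eV at B3LYP-D3(BJ)/def2-SVP. Partner B has the HOMO of partner B at -7.9 eV at B3LYP-D3(BJ)/def2-SVP and the LUMO of partner B at -1.9 eV at B3LYP-D3(BJ)/def2-SVP. The gap from the HOMO of partner B to the LUMO of partner A at B3LYP-D3(BJ)/def2-SVP, 7.6 eV, is larger than the gap from the HOMO of partner A to the LUMO of partner B at B3LYP-D3(BJ)/def2-SVP, 4.1 eV.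

Does charge actually pass between the molecules? Partner A has given up 0.39 e of charge at the transition state, and partner B has taken up 0.39 e of charge at the transition state.

What does the whole step deliver, from one side of the arrow to the other? The calculation has a reaction energy of -5.3 kcal/mol in electronic energy between the separate, relaxed molecules of the two sides at ωB97M-V/def2-TZVP//B3LYP-D3(BJ)/def2-SVP in the gas phase.

What must be paid on the way there? The electronic distortion energy of partner B at B3LYP-D3(BJ)/def2-SVP in the gas phase, 23.7 kcal/mol, is smaller than that of partner A, 30.4 kcal/mol. Against that bill stands an electronic interaction energy of -44.4 kcal/mol between the two distorted partners at the transition state at B3LYP-D3(BJ)/def2-SVP in the gas phase. The 30.4 kcal/mol of electronic energy to distort partner A, the 23.7 kcal/mol of electronic energy to distort partner B and the electronic interaction energy of -44.4 kcal/mol between them add up to the barrier of 9.7 kcal/mol in electronic energy above the separated molecules at B3LYP-D3(BJ)/def2-SVP in the gas phase.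

How high, then, is the barrier in the end? The calculation arrives at a 12.8 kcal/mol barrier in electronic energy above the separated molecules at ωB97M-V/def2-TZVP//B3LYP-D3(BJ)/def2-SVP in the gas phase. The blind forecast of 18.0 kcal/mol for the barrier in electronic energy above the separated molecules at ωB97M-V/def2-TZVP//B3LYP-D3(BJ)/def2-SVP in the gas phase proved 5.2 kcal/mol too high.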